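Look at the two molecules before anything else. One partner is `N[CH:5]=[CH2:7]`: an amino group sits on C5, and C7 is the unsubstituted methylene end of the double bond. The other partner is `C1[C:8](=[NH:6])[CH2:9]1`: a three-membered carbon ring in which C8 carries the imine nitrogen N6, N6 carries H6, and C9 is one of the two ring methylene carbons next to C8. The product is `N[CH:5]([CH3:7])[CH2:9]C[C:8]#[N:6]`, an open chain with a cyano group at one end.

Which bonds have to change? C7-H6 forms and C5-C9 forms. N6-H6 breaks and C9-C8 breaks, so the small ring opens. C5-C7 drops to a single bond, and the drawn double bond between C8 and N6 becomes the triple bond of the cyano group. Count the reacting atoms and you find six of them, joined in a ring at the transition state.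

What would you say with only the structures in hand? The forecaster reasoned that the amino group should make C7 the basic carbon of the alkene. It reasoned that C5 would turn electrophilic once C7 takes up H6. The forecaster thought that loss of H6 with stretching of the ring bond would leave C9 carbanion-like. It therefore expected the hydrogen transfer and the ring opening to come first, and it expected that C9-C8 would change before C5-C9. The forecaster pictured a path in two stages, with the new carbon-carbon bond expected to close in the second. It expected a transition state in the middle of the reordering, since breaking should be advanced while making should trail. For the height, the forecaster reasoned that such a hydrogen transfer should be costly and that ring opening and the amino group should ease it.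

Now walk the path with me. Two conventions come before the numbers: the level is B3LYP-D3(BJ)/def2-SVP in the gas phase and the energies are given in electronic energy, unless something else is named; a barrier is counted from the complex of the two partners. Also, by bond order is meant the Wiberg bond order in the IAO basis, by charge the IAO charge.

Where does H6 stand near the top, and what has the ring bond done there? The calculation gives the answer: at 25% of the stretch of the path in which the bonds change the electronic energy at B3LYP-D3(BJ)/def2-SVP in the gas phase is 37.7 kcal/mol above the complex of the two partners, with C7-H6 at 1.26 Å (bond order 0.57), C5-C9 at 2.60 Å (0.23), N6-H6 at 1.44 Å (0.33), C9-C8 at 1.80 Å (0.57). Where is the saddle point itself? The transition state comes at 26% of the stretch of the path in which the bonds change. For the top of the path the calculation gives a barrier of 37.8 kcal/mol in electronic energy above the complex of the two partners at B3LYP-D3(BJ)/def2-SVP in the gas phase. On the same geometries it gives a barrier of 44.7 kcal/mol in electronic energy above the complex of the two partners at ωB97M-V/def2-TZVP//B3LYP-D3(BJ)/def2-SVP in the gas phase. On the height: the blind forecast of 28.0 kcal/mol for the barrier in electronic energy above the complex of the two partners at B3LYP-D3(BJ)/def2-SVP in the gas phase came out 9.8 kcal/mol too low. On the position: the blind forecast that the transition state would be central holds: judged by how far the bond changes have come, the transition state is central.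

Next, keep your eye on the distance between C5 and C9, the contact that must close the chain. In the calculation, at 76% of the stretch of the path in which the bonds change the electronic energy at B3LYP-D3(BJ)/def2-SVP in the gas phase is 4.3 kcal/mol above the complex of the two partners, with C7-H6 at 1.09 Å (bond order 0.89), C5-C9 at 2.18 Å (0.75), N6-H6 at 1.88 Å (0.05), C9-C8 at 2.32 Å (0.04).

Do the bonds change one after the other? As for the hydrogen and the new carbon-carbon bond, along the path C5-C9 lags behind C7-H6. On the ring bond and the new carbon-carbon bond: the blind forecast that C9-C8 would change before C5-C9 along the path has the numbers leaning its way: they put C9-C8 ahead, though not by enough on every measure for a firm call. On the shape of the path: the forecast that the path would run in two stages does not hold: the path has a single stage.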